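`[N-:5]=[N+:8]=[O:2].CC(C)/[CH:1]=[CH:7]/C`

Step notes. C1 carries an isopropyl group and C7 a methyl group, each with one hydrogen, and the double bond joins the two carbons. Nitrous oxide brings N5 at one end of its chain, O2 at the other and N8 in the middle. The drawn reaction: `[N-:5]=[N+:8]=[O:2].CC(C)/[CH:1]=[CH:7]/C>>CC(C)[C@H:1]1[N:5]=[N:8][O:2][C@@H:7]1C`.

As drawn, from left to right, this step is a 1,3-dipolar cycloaddition of nitrous oxide to an alkene.

Reading the drawing: two bonds form, N5-C1 and O2-C7, and the product holds a ring of five atoms. C7-C1 and N8-O2 each drop to a single bond.

What should this cost? The forecaster expected nitrous oxide to be a reluctant partner. It reasoned that bending the linear molecule to bond at both ends would take a great deal of energy. It expected the isopropyl group to resist the approaching nitrogen. Neither substituent should give the forming ring conjugative stabilization. The forecaster concluded that the barrier would stand above those of azide or nitrile oxide cycloadditions. For the reaction energy, it reasoned that new sigma bonds would replace pi bonds. It expected an exothermic step, tempered by a weak nitrogen-oxygen single bond and by the lost stabilization of the linear molecule.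

Convention for these notes: the level is ωB97M-V/def2-TZVP//B3LYP-D3(BJ)/def2-SVP in the gas phase, the energies are given in electronic energy and a barrier is counted from the separated molecules, unless something else is named.

Now the saddle point, where the reacting atoms form a ring of five atoms. The calculation gives a 28.8 kcal/mol barrier in electronic energy above the separated molecules at ωB97M-V/def2-TZVP//B3LYP-D3(BJ)/def2-SVP in the gas phase.

The blind forecast of 33.0 kcal/mol for the barrier in electronic energy above the separated molecules at ωB97M-V/def2-TZVP//B3LYP-D3(BJ)/def2-SVP in the gas phase lies 4.2 kcal/mol over the calculated value.

The same saddle point can be quoted in other kinds of energy. One step on comes a 29.9 kcal/mol barrier in electronic energy with zero-point energy above the separated molecules at ωB97M-V/def2-TZVP//B3LYP-D3(BJ)/def2-SVP in the gas phase. The next entry is a 29.0 kcal/mol barrier in enthalpy above the separated molecules at ωB97M-V/def2-TZVP//B3LYP-D3(BJ)/def2-SVP in the gas phase. Then the count moves on to a 40.9 kcal/mol barrier in free energy (harmonic, 1 atm) above the separated molecules at ωB97M-V/def2-TZVP//B3LYP-D3(BJ)/def2-SVP in the gas phase. Changing the treatment of the low modes gives a 41.2 kcal/mol barrier in free energy (low modes after Grimme, 1 atm) above the separated molecules at ωB97M-V/def2-TZVP//B3LYP-D3(BJ)/def2-SVP in the gas phase.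

The standard state of a free energy is the reference concentration assigned to each species, and for dissolved molecules that reference is unit molarity and no fixed gas pressure. On that footing the harmonic treatment gives a 39.0 kcal/mol barrier in free energy (harmonic, 1 M) above the separated molecules at ωB97M-V/def2-TZVP//B3LYP-D3(BJ)/def2-SVP in the gas phase. The Grimme treatment gives a 39.3 kcal/mol barrier in free energy (low modes after Grimme, 1 M) above the separated molecules at ωB97M-V/def2-TZVP//B3LYP-D3(BJ)/def2-SVP in the gas phase.

Next question: where does the count start? Moving the zero to the reactant end of the path gives a 31.7 kcal/mol barrier in electronic energy above the complex of the two partners at ωB97M-V/def2-TZVP//B3LYP-D3(BJ)/def2-SVP in the gas phase. From that same zero the calculation has a 35.1 kcal/mol barrier in free energy (harmonic, 1 M) above the complex of the two partners at ωB97M-V/def2-TZVP//B3LYP-D3(BJ)/def2-SVP in the gas phase.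

Now the gap between the two zeros. Counted from the complex of the two partners the barrier in electronic energy at B3LYP-D3(BJ)/def2-SVP in the gas phase is 4.2 kcal/mol higher than counted from the separated molecules. One caution: in a basis of this size each partner borrows the other's basis functions once the two are close, which lowers the complex and the transition state by a few kcal/mol against the separated molecules (basis-set superposition).

Where does the step lead? The path shows a -6.0 kcal/mol reaction energy in electronic energy between the minima at the two ends of the path at B3LYP-D3(BJ)/def2-SVP in the gas phase. It also shows a -11.8 kcal/mol reaction energy in electronic energy between the minima at the two ends of the path at ωB97M-V/def2-TZVP//B3LYP-D3(BJ)/def2-SVP in the gas phase. The overall step comes to a -14.9 kcal/mol reaction energy in electronic energy between the separate, relaxed molecules of the two sides at ωB97M-V/def2-TZVP//B3LYP-D3(BJ)/def2-SVP in the gas phase.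

The blind forecast of -15.0 kcal/mol for the reaction energy in electronic energy between the separate, relaxed molecules of the two sides at ωB97M-V/def2-TZVP//B3LYP-D3(BJ)/def2-SVP in the gas phase lies 0.1 kcal/mol under the calculated value and counts as a hit.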